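`[BH3-:4][NH3+:8].C[C:3](CC1OCCO1)=[O:7]>>[BH2:4][NH2:8].C[C@@H:3](CC1OCCO1)[OH:7]`

`[BH3-:4][NH3+:8].CC(=O)N(C)C[C:3](C)=[O:7]>>[BH2:4][NH2:8].CC(=O)N(C)C[C@H:3](C)[OH:7]`

Read from left to right, both reactions drawn here are of one class: each is a transfer of two hydrogens from an amine borane to a carbonyl group.

The single change between the two structures is the substituent on the ketone's methylene carbon. The 1,3-dioxolan-2-yl member carries a five-membered ring there, with two oxygens and three carbons, attached through the ring carbon between the two oxygens. The acetyl(methyl)amino member carries a nitrogen there, and that nitrogen also holds a methyl and an acetyl group, making a tertiary amide. Everything else is shared. Each ketone has a methyl on its carbonyl carbon C3, with O7 as the carbonyl oxygen. The partner in both is ammonia borane, with B4 joined to N8, three hydrogens on each, drawn with formal charges on boron and nitrogen. In both members H4 passes from B4 to C3 and H8 passes from N8 to O7: H4-C3 and H8-O7 form, B4-H4 and H8-N8 break, and C3-O7 drops to a single bond. The changed group stands on neither C3 nor O7. It sits on the methylene carbon bonded to C3, with that one atom between them, and none of its own bonds is drawn changing. The products are the same aminoborane in both, with B4 and N8 drawn uncharged, and a secondary alcohol that keeps the changed group: C3 now holds the former H4, and O7 holds the former H8.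

The energies at both levels rest on the geometries optimised at B3LYP-D3(BJ)/def2-SVP; for either member a barrier is the height above the separated molecules; electronic energy and the gas phase apply to every barrier here; no lower barrier is named where the two lie within 1.0 kcal/mol.

The 1,3-dioxolan-2-yl member's barrier stands at 4.8 kcal/mol and the acetyl(methyl)amino member's at 3.2 kcal/mol at M06-2X/def2-TZVP; the gap is 1.6 kcal/mol, and the lower barrier is the acetyl(methyl)amino member's.

For the 1,3-dioxolan-2-yl member the barrier at ωB97M-V/def2-TZVP is 7.0 kcal/mol, for the acetyl(methyl)amino member it is 5.9 kcal/mol, a gap of 1.1 kcal/mol with the acetyl(methyl)amino member as the lower.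

The barriers move by +2.2 kcal/mol for the 1,3-dioxolan-2-yl member and by +2.7 kcal/mol for the acetyl(methyl)amino member between M06-2X/def2-TZVP and ωB97M-V/def2-TZVP; the gap, the acetyl(methyl)amino member's barrier less the 1,3-dioxolan-2-yl member's, goes from -1.6 kcal/mol to -1.1 kcal/mol: a move of 0.5 kcal/mol.

With 85 pairs of 88 reactions of this class counted, a barrier's move has a median size of 1.9 kcal/mol, a gap's move one of 0.2 kcal/mol, and eight of ten gaps move by no more than 0.3 kcal/mol; among the 49 pairs with a called gap at M06-2X/def2-TZVP the order is the same at ωB97M-V/def2-TZVP for 48, the other way round for none and too close to call for 1; the count takes in this pair too.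

As for a further pair of this class, the gap at ωB97M-V/def2-TZVP is usually found within 0.3 kcal/mol of the gap at M06-2X/def2-TZVP; a single barrier is another matter: its median move, 1.9 kcal/mol, is at least twice the gap's, 0.2 kcal/mol; what is counted is what the change of level does to a pair's gap, not the error of either level.

With 0.5 kcal/mol, the move of this pair's gap lies beyond the allowance of 0.3 kcal/mol; the order of the two holds, with the acetyl(methyl)amino member the lower at M06-2X/def2-TZVP as at ωB97M-V/def2-TZVP.

How often such an estimate holds was counted on some computed cases of the class; for further cases it may hold less often.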